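Take nothing on trust here; start with what the drawing shows at the reactant end. The reactant `C1N=[CH:9][O:4][CH2:6][C@@H:1]1[OH:3]` is a six-membered ring. In it O4 joins C9 to C6, C6 carries H6, and the neighbouring ring carbon C1 carries the hydroxyl oxygen O3. The product `C(/N=[CH:9]\[OH:3])[CH2:1][CH:6]=[O:4]` is an open chain with an aldehyde at one end and a hydroxyl group on C9 at the other.

What has to happen to get from one drawing to the other? O4-C9 breaks, and that opens the ring. O3-C1 breaks and O3-C9 forms, so the hydroxyl oxygen moves from one carbon to another. C6-H6 breaks and C1-H6 forms, so a hydrogen moves to the adjacent carbon. C6-O4 rises to a double bond. The reacting atoms form a ring of six atoms at the transition state.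

That is a list, and a list says nothing about sequence or cost. Which of these bonds move in what order? Where on the path does the transition state lie? How high is it?

Two conventions have to be fixed before any number means anything. On the energies: the level is B3LYP-D3(BJ)/def2-SVP in the gas phase and the energies are given in electronic energy, unless something else is named; a barrier is counted from the minimum at the reactant end of the path. On the bonds: the bond orders are of Wiberg's kind, in the IAO basis.

Now to the molecule near the start of the stretch, with an eye on the distance from O3 to C9 and on the ring bond O4-C9. There, 1% into the stretch of the path in which the bonds change, the electronic energy at B3LYP-D3(BJ)/def2-SVP in the gas phase stands at 36.4 kcal/mol above the minimum at the reactant end of the path; C1-H6 is 2.18 Å long (bond order 0.00), O3-C9 is 2.11 Å long (0.11), C6-H6 is 1.10 Å long (0.94), O4-C9 is 1.53 Å long (0.91), O3-C1 is 1.44 Å long (0.95).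

The next thing to know is the sequence. For the ring oxygen and the hydrogen, along the path O4-C9 changes before C6-H6. For the two bonds of the wandering hydroxyl oxygen, along the path O3-C1 lags behind O3-C9. And for the departure of O3 from C1 against the arrival of H6 there, along the path O3-C1 changes before C1-H6. What of the two bonds to H6 themselves? The finding is that along the path C6-H6 and C1-H6 change together. Does such a spread divide the path into parts? In the calculation the path has a single stage.

Where, then, is the top? The computed profile says that the transition state lies at 68% of the stretch of the path in which the bonds change. Its height comes out as a barrier of 95.5 kcal/mol in electronic energy above the minimum at the reactant end of the path at B3LYP-D3(BJ)/def2-SVP in the gas phase. A sceptic asks for a second opinion on such a number, and on the same geometries a single-point evaluation gives a barrier of 94.7 kcal/mol in electronic energy above the minimum at the reactant end of the path at ωB97M-V/def2-TZVP//B3LYP-D3(BJ)/def2-SVP in the gas phase.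

What remains to check is the product end, where H6 is the atom to watch, along with both of its carbon partners. At that end, 98% into the stretch of the path in which the bonds change, the electronic energy at B3LYP-D3(BJ)/def2-SVP in the gas phase stands at 45.2 kcal/mol above the minimum at the reactant end of the path; C1-H6 is 1.19 Å long (bond order 0.79), O3-C9 is 1.39 Å long (0.97), C6-H6 is 1.62 Å long (0.10), O4-C9 is 2.82 Å long (0.01), O3-C1 is 2.22 Å long (0.03).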